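A: The ring of `O=[C:8]1[CH2:1][C@@H:3](c2ccccc2F)[O:5]1` has four atoms: C8, C1, C3 and O5. C8 carries the exocyclic carbonyl oxygen, C1 is a plain methylene between C8 and C3, and C3 bears one hydrogen and a phenyl ring with fluorine in the ortho position. O5 links C3 back to C8.

B: And the step itself?

A: `O=[C:8]1[CH2:1][C@@H:3](c2ccccc2F)[O:5]1>>O=[C:8]=[CH2:1].Fc1ccccc1[CH:3]=[O:5]` is the whole change. The ring opens at two bonds: C1-C3 breaks and O5-C8 breaks. C1-C8 rises to a double bond, and C3-O5 rises to a double bond. On the right stand `[CH2:1]=[C:8]=O`, with C1 as its methylene end, and `[O:5]=[CH:3]c1ccccc1F`, where C3 is the aldehyde carbon and still bears the aryl ring.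

B: Which level supplied the structures?

A: The saddle point and the minima on both sides were optimised at B3LYP-D3(BJ)/def2-SVP. Every other level here is a single point on those structures.

B: Then what is open is this: how high is the barrier at each level, and how far does the number differ from one level to the next?

A: Energies are given in electronic energy at B3LYP-D3(BJ)/def2-SVP in the gas phase, unless something else is named, and a barrier is counted from the reactant at its lowest located minimum. Take the shifts ahead of the barriers.

B: What does B3LYP/6-31G(d) do?

A: In electronic energy in the gas phase, the change from B3LYP-D3(BJ)/def2-SVP to B3LYP/6-31G(d)//B3LYP-D3(BJ)/def2-SVP moves the barrier, counted from the reactant at its lowest located minimum, by 0.9 kcal/mol, which counts as about the same.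

B: And B3LYP/def2-SVP?

A: In electronic energy in the gas phase, the change from B3LYP-D3(BJ)/def2-SVP to B3LYP/def2-SVP//B3LYP-D3(BJ)/def2-SVP raises the barrier, counted from the reactant at its lowest located minimum, by 1.1 kcal/mol.

B: Now B3LYP-D3(BJ)/def2-TZVP?

A: In electronic energy in the gas phase, the change from B3LYP-D3(BJ)/def2-SVP to B3LYP-D3(BJ)/def2-TZVP//B3LYP-D3(BJ)/def2-SVP lowers the barrier, counted from the reactant at its lowest located minimum, by 2.4 kcal/mol.

B: That leaves two levels with other names. What about M06-2X/def2-TZVP?

A: In electronic energy in the gas phase, the change from B3LYP-D3(BJ)/def2-SVP to M06-2X/def2-TZVP//B3LYP-D3(BJ)/def2-SVP raises the barrier, counted from the reactant at its lowest located minimum, by 5.5 kcal/mol. Then comes the remaining one: in electronic energy in the gas phase, the change from B3LYP-D3(BJ)/def2-SVP to PBE0-D3(BJ)/def2-SVP//B3LYP-D3(BJ)/def2-SVP raises the barrier, counted from the reactant at its lowest located minimum, by 6.4 kcal/mol.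

B: What are the barriers themselves, level by level?

A: Keeping the structures of the saddle point and of the minima on both sides as B3LYP-D3(BJ)/def2-SVP gave them, the barrier in electronic energy above the reactant at its lowest located minimum in the gas phase is 49.8 kcal/mol at B3LYP-D3(BJ)/def2-SVP, 50.7 kcal/mol at B3LYP/6-31G(d), 50.8 kcal/mol at B3LYP/def2-SVP, 47.4 kcal/mol at B3LYP-D3(BJ)/def2-TZVP, 55.3 kcal/mol at M06-2X/def2-TZVP and 56.2 kcal/mol at PBE0-D3(BJ)/def2-SVP.

B: Now the two sides of the step, with the separated molecules on the right. What does each level give for the reaction energy?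

A: The calculation finds a reaction energy of 28.0 kcal/mol in electronic energy between the separate, relaxed molecules of the two sides at B3LYP-D3(BJ)/def2-SVP in the gas phase. Next comes a reaction energy of 25.0 kcal/mol in electronic energy between the separate, relaxed molecules of the two sides at B3LYP/6-31G(d)//B3LYP-D3(BJ)/def2-SVP in the gas phase. Then stands a reaction energy of 23.7 kcal/mol in electronic energy between the separate, relaxed molecules of the two sides at B3LYP/def2-SVP//B3LYP-D3(BJ)/def2-SVP in the gas phase.

B: And the remaining three?

A: The list goes on with a reaction energy of 22.7 kcal/mol in electronic energy between the separate, relaxed molecules of the two sides at B3LYP-D3(BJ)/def2-TZVP//B3LYP-D3(BJ)/def2-SVP in the gas phase. After it comes a reaction energy of 28.4 kcal/mol in electronic energy between the separate, relaxed molecules of the two sides at M06-2X/def2-TZVP//B3LYP-D3(BJ)/def2-SVP in the gas phase. The sixth entry is a reaction energy of 36.3 kcal/mol in electronic energy between the separate, relaxed molecules of the two sides at PBE0-D3(BJ)/def2-SVP//B3LYP-D3(BJ)/def2-SVP in the gas phase.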